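`[O:6]=[C:1]=[CH2:9].C[NH:8][N+:7]#[C-:2]`

On seeing the structures, the forecaster thought of the lone pair on N8 and of the formal positive charge on the neighbouring N7. It reasoned that N7 should be ready to let go of N8 once C2 had found a bond elsewhere.

What is there to react? The two molecules are `C[NH:8][N+:7]#[C-:2]` and `[O:6]=[C:1]=[CH2:9]`, and they end as `C[NH:8][C:1](=[O:6])[CH2:9][C:2]#[N:7]`. As drawn, C9-C2 forms, N8-C1 forms and N8-N7 breaks. The isocyanide end becomes a cyano group, and N8 becomes the nitrogen of an amide. The reacting atoms C1, C9, C2, N7 and N8 make up a ring of five atoms at the transition state.

How did the forecaster picture the approach? The forecaster reasoned that C1 would be the natural target for the lone pair on N8. It expected this attack to set the process going, since in the forecaster's view an amine should add easily to such a carbon. The N8-C1 contact was therefore expected to be tighter than a mere encounter, but still longer than a finished single bond.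

What of the bond that has to go? The forecaster argued that the cleavage of N8-N7 would be a consequence of the two new bonds, and it reasoned that this cleavage should not start the change. The stretch of that bond at the saddle point was accordingly guessed to be slight.

How high, and where on the path? The forecaster thought that the gain from turning an isocyanide into a nitrile and making an amide should pull the step strongly toward the product. Against this pull and the easy contact it weighed the cost of arranging three changes at once, and it guessed a barrier of middling height. The transition state was expected to be central.

Now to the calculation, beginning with names: partner A is `[C-:2]#[N+:7][NH:8]C`, which bears C2, N7 and N8, and partner B is `[CH2:9]=[C:1]=[O:6]`, which bears C1, O6 and C9.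

Where do the atoms stand at the saddle point? The optimised structure has an N8-C1 distance of 1.98 Å at the transition state, against an N8-C1 distance of 1.36 Å at the product end of the path. The blind forecast of 1.85 Å for N8-C1 at the transition state was 0.13 Å too short, which counts as a hit.

The bond between the two nitrogen atoms comes next. It starts with an N8-N7 distance of 1.34 Å at the reactant end of the path and shows an N8-N7 distance of 1.41 Å at the transition state. On this length, the forecast of 1.48 Å for N8-N7 was 0.07 Å too long, which counts as a hit.

The third bond of the ring is the one between the two carbon atoms. Here the saddle point has a C9-C2 distance of 2.06 Å, and the finished bond has a C9-C2 distance of 1.46 Å at the product end of the path. The structure carries a single imaginary frequency of 347i cm-1, and of the stretching of the three forming and breaking bonds in the imaginary mode, C9-C2 makes up 63%.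

How far have the bonds come? A word on definitions: by bond order is meant the Wiberg bond order in the IAO basis, by charge the IAO charge, at B3LYP-D3(BJ)/def2-SVP. In these terms C9-C2 has covered 43% of the way to its product bond order at the transition state, and N8-C1 has covered 30% of the way to its product bond order. By this measure C9-C2 is ahead, so the guess that the attack of N8 on C1 would lead does not hold. For the breaking bond, N8-N7 has covered 8% of the way to its product bond order. Over all three, the three forming and breaking bonds have made 27% of their change in bond order on average. As for the place of the saddle point on the path, the blind forecast that the transition state would be central does not hold: the transition state is early.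

What does it cost to get there? The convention comes before any energy: the level is ωB97M-V/def2-TZVP//B3LYP-D3(BJ)/def2-SVP in the gas phase and the energies are given in electronic energy, unless something else is named; a barrier is counted from the complex of the two partners. The step ends with a reaction energy in electronic energy between the minima at the two ends of the path at ωB97M-V/def2-TZVP//B3LYP-D3(BJ)/def2-SVP in the gas phase that comes to -84.2 kcal/mol. Bending the molecules has its own price: the electronic distortion energy of partner B at B3LYP-D3(BJ)/def2-SVP in the gas phase, 16.1 kcal/mol, is smaller than that of partner A, 22.8 kcal/mol. Set against this is an electronic interaction energy of -18.1 kcal/mol between the two distorted partners at the transition state at B3LYP-D3(BJ)/def2-SVP in the gas phase.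

How high is the barrier itself? With another functional the calculation gives a 30.8 kcal/mol barrier in electronic energy above the complex of the two partners at M06-2X/def2-TZVP//B3LYP-D3(BJ)/def2-SVP in the gas phase. At the reference level the climb comes out as a 28.9 kcal/mol barrier in electronic energy above the complex of the two partners at ωB97M-V/def2-TZVP//B3LYP-D3(BJ)/def2-SVP in the gas phase. The blind forecast of 22.0 kcal/mol for the barrier in electronic energy above the complex of the two partners at ωB97M-V/def2-TZVP//B3LYP-D3(BJ)/def2-SVP in the gas phase was 6.9 kcal/mol too low.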